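`C[C:6](C)=[N+:7]([C:5]#N)[CH2-:3]`

Two bonds carry this rearrangement: C3-C5 forms and N7-C5 breaks. In the reactant `C[C:6](C)=[N+:7]([C:5]#N)[CH2-:3]`, N7 bears a formal positive charge and holds three carbon neighbours: the methylene carbon C3, which bears the formal negative charge, the cyano carbon C5, and C6, to which it is drawn doubly bonded and which carries two methyl groups. In the product `C[C:6](C)=[N:7][CH2:3][C:5]#N`, the cyano group stands on C3, N7 keeps only C3 and C6 as neighbours, and both formal charges are gone. The cyano group thus passes from N7 to the adjacent atom C3, within one molecule and in one step, written in full as `C[C:6](C)=[N+:7]([C:5]#N)[CH2-:3]>>C[C:6](C)=[N:7][CH2:3][C:5]#N`.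

The drawn structures say which atoms change partners. They give no height for the saddle point that lies between the two minima. How high is that barrier, and how does the number depend on the level at which the energy is evaluated? The case allows a limited test. The saddle point and the minima on both sides were optimised once, and the other levels enter as single points on those structures. On the conventions used here, the level is B3LYP-D3(BJ)/def2-SVP in the gas phase and the energies are given in electronic energy, unless something else is named; a barrier is counted from the minimum at the reactant end of the path.

For the climb from the reactant minimum, the optimisation yields a barrier in electronic energy above the minimum at the reactant end of the path at B3LYP-D3(BJ)/def2-SVP in the gas phase that comes to 24.6 kcal/mol. A single-point evaluation then leads to a barrier in electronic energy above the minimum at the reactant end of the path at B3LYP/def2-SVP//B3LYP-D3(BJ)/def2-SVP in the gas phase that comes to 24.0 kcal/mol. The remaining level of the set assigns to the migration of the cyano group a barrier in electronic energy above the minimum at the reactant end of the path at ωB97M-V/def2-TZVP//B3LYP-D3(BJ)/def2-SVP in the gas phase that comes to 24.8 kcal/mol.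

The energy between the two minima is a separate matter. The calculation finds a reaction energy of -48.1 kcal/mol in electronic energy between the minima at the two ends of the path at B3LYP-D3(BJ)/def2-SVP in the gas phase. Next stands a reaction energy of -48.5 kcal/mol in electronic energy between the minima at the two ends of the path at B3LYP/def2-SVP//B3LYP-D3(BJ)/def2-SVP in the gas phase. The third evaluation returns a reaction energy of -56.6 kcal/mol in electronic energy between the minima at the two ends of the path at ωB97M-V/def2-TZVP//B3LYP-D3(BJ)/def2-SVP in the gas phase.

What remains is the size of each shift in the barrier against the geometry's own level, taken in the same order. For the first of the single-point levels, in electronic energy in the gas phase, the change from B3LYP-D3(BJ)/def2-SVP to B3LYP/def2-SVP//B3LYP-D3(BJ)/def2-SVP moves the barrier, counted from the minimum at the reactant end of the path, by 0.6 kcal/mol, which counts as about the same. For the second, in electronic energy in the gas phase, the change from B3LYP-D3(BJ)/def2-SVP to ωB97M-V/def2-TZVP//B3LYP-D3(BJ)/def2-SVP moves the barrier, counted from the minimum at the reactant end of the path, by 0.3 kcal/mol, which counts as about the same.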